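Student: How high is the barrier when azide takes a hydrogen off the ring carbon of this bromide, and what does the saddle point look like?

Tutor: Let me begin with a forecaster who saw only the drawn structures. The forecaster reasoned that azide would be a weak base with its charge spread out. It reasoned that pulling a proton off carbon should therefore cost a good deal before the departure of bromide could pay anything back. The forecaster argued that a trigonal carbon inside a three-membered ring would make the alkene costly to reach. The forecaster mistakenly held that a primary carbon could offer no cationic support where the leaving group departs, though this one bears a cyclopropyl ring, which can stabilise a neighbouring positive charge. The forecaster assumed that the polar medium would hold the free anion well, and it expected this to add to the climb. From all this the forecaster expected a high barrier. For the geometry, the forecaster reasoned that a weak base and a costly product should push the saddle point toward the product side. It expected the bond to bromine to be clearly stretched, and it pictured the hydrogen about midway in its transfer to nitrogen. The forecaster concluded that the transition state would be late.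

Now the structures themselves. The whole change is `[N-:9]=[N+:6]=[N-:1].C1C[CH:3]1[CH2:8][Br:2]>>[NH:9]=[N+:6]=[N-:1].[Br-:2].C1C[C:3]1=[CH2:8]`. To fix names, partner A is `[N-:9]=[N+:6]=[N-:1]`, which bears N1, N6 and N9, and partner B is `[Br:2][CH2:8][CH:3]1CC1`, which bears Br2, C3, H3 and C8. Reading the drawing, N9-H3 forms, H3-C3 breaks and C8-Br2 breaks. C3-C8 rises to a double bond, which hangs outside the three-membered ring in `C=C1CC1`. The other products are `[N-]=[N+]=N` and `[Br-]`. The transition state that was located has the anti shape.

What does the geometry look like there? The starting bromide has H3-C3 measuring 1.10 Å at the reactant end of the path and C8-Br2 measuring 1.99 Å. The calculation gives N9-H3 at 1.34 Å and H3-C3 at 1.36 Å and C8-Br2 at 2.64 Å at the transition state. The motion across the saddle point has a single imaginary frequency of 1336i cm-1. Within that motion, N9-H3 makes up 49% of the stretching of the three forming and breaking bonds in the imaginary mode, and H3-C3 makes up 51% of the stretching of the three forming and breaking bonds in the imaginary mode. For the bond to bromine, C8-Br2 makes up 0% of the stretching of the three forming and breaking bonds in the imaginary mode. As for the course of events, along the path the bonds change in one stage, and along the path H3-C3 and N9-H3 change together.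

How far have the bonds changed? A word on definitions: charges are IAO charges and bond orders are Wiberg bond orders in the IAO basis, at B3LYP-D3(BJ)/ma-def2-SVP (no p functions on hydrogen). According to the calculation, N9-H3 has made 49% of its change in bond order at the transition state, and H3-C3 has made 55% of its change in bond order. For the leaving group, C8-Br2 has made 66% of its change in bond order. Averaged, the three forming and breaking bonds have made 57% of their change in bond order on average. The carbon-carbon bond shows a bond order of 1.40 for C3-C8. The calculation finds Br2 with a charge of -0.14 e at the reactant end of the path and then Br2 with a charge of -0.72 e at the transition state. Between the two molecules, partner A has given up 0.38 e of charge at the transition state.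

Now the energies, and here a convention is needed: barriers are counted from the separated molecules; the geometries were optimised in that medium too; unless something else is named they are given in enthalpy, in a conductor-like polarizable continuum model of acetonitrile, at ωB97M-V/def2-TZVP//B3LYP-D3(BJ)/ma-def2-SVP (no p functions on hydrogen). The calculation gives a barrier of 28.3 kcal/mol in enthalpy above the separated molecules at ωB97M-V/def2-TZVP//B3LYP-D3(BJ)/ma-def2-SVP (no p functions on hydrogen) in a conductor-like polarizable continuum model of acetonitrile. Across the whole step it gives a reaction energy of 3.0 kcal/mol in enthalpy between the separate, relaxed molecules of the two sides at ωB97M-V/def2-TZVP//B3LYP-D3(BJ)/ma-def2-SVP (no p functions on hydrogen) in a conductor-like polarizable continuum model of acetonitrile. Where is the cost of the climb located? In the calculation, the 0.8 kcal/mol of electronic energy to distort partner A, the 39.4 kcal/mol of electronic energy to distort partner B and the electronic interaction energy of -15.0 kcal/mol between them add up to the barrier of 25.2 kcal/mol in electronic energy above the separated molecules at B3LYP-D3(BJ)/ma-def2-SVP (no p functions on hydrogen) in a conductor-like polarizable continuum model of acetonitrile.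

That leaves the guesses, one at a time. On the height of the climb, the blind forecast of 30.0 kcal/mol for the barrier in enthalpy above the separated molecules at ωB97M-V/def2-TZVP//B3LYP-D3(BJ)/ma-def2-SVP (no p functions on hydrogen) in a conductor-like polarizable continuum model of acetonitrile came out 1.7 kcal/mol too high, which counts as a hit. On the bond from carbon to hydrogen, the blind forecast of 1.40 Å for H3-C3 at the transition state came out 0.04 Å too long, which counts as a hit. On the bond to the leaving group, the forecast of 2.48 Å for C8-Br2 came out 0.16 Å too short. On the place of the saddle point along the path, the blind forecast that the transition state would be late does not hold: the saddle point is central.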